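In `CC[N+:1](=[CH2:2])[O-:4].C/[CH:8]=[N:5]/C>>CC[N:1]1[CH2:2][N:5](C)[C@H:8](C)[O:4]1`, the bonds C2-N5 and O4-C8 have to be made; what else changes, and how high is the barrier?

As drawn, from left to right, this step is a 1,3-dipolar cycloaddition of a nitrone to an imine.

C2 is a methylene end, double-bonded to N1. N1 bears the ethyl group and O4, with a formal positive charge on N1 and a formal negative charge on O4. In the imine, C8 is double-bonded to N5; C8 bears a methyl group and a hydrogen, and N5 bears a methyl group. C2 is joined to N5, and O4 to C8. C2-N1 drops to a single bond, and N5-C8 drops to a single bond. The product is a neutral five-membered ring of N1, C2, N5, C8 and O4, with C8 now a stereocentre.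

The two barriers told here count from the separated molecules; in this class two molecules meet at the saddle point; all at B3LYP-D3(BJ)/def2-SVP in the gas phase, the geometries and harmonic frequencies too. Zero-point energy is what a molecule's vibrations keep at absolute zero; a barrier takes in its change from starting point to saddle point. A correction of +2.0 kcal/mol leads from this step's barrier of 6.2 kcal/mol in electronic energy to 8.2 kcal/mol with zero-point energy. In the 64 steps counted for this class the median correction is +2.0 kcal/mol, four in five from +1.6 kcal/mol to +2.2 kcal/mol; this step's correction lies inside that range. On a further step of the class add 2.0 kcal/mol to the electronic barrier and keep a margin of 0.4 kcal/mol: that held in at least four of five counted steps. Checked on this step itself: 8.2 kcal/mol from the rule, 8.2 kcal/mol from the calculation, a distance of 0.0 kcal/mol, inside the margin.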